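Two bonds have to be made and two double bonds have to give way in `C[CH:6]=[C:9]=O.CC(C)(C)[CH:2]=[C:1]=O>>CC(C)(C)[C@H:2]1[C:9](=O)[C@H:6](C)[C:1]1=O`: C6-C1 and C9-C2 are the new bonds, C6-C9 drops to a single bond, and C2-C1 drops to a single bond. The step drawn here, read from left to right, is a [2+2] cycloaddition of two ketenes to a cyclobutane-1,3-dione. One partner, `C[CH:6]=[C:9]=O`, is methylketene: C6 is its end carbon, with the methyl group and one hydrogen, and C9 is its central carbon, with the oxygen. The other partner, `CC(C)(C)[CH:2]=[C:1]=O`, is tert-butylketene: C2 is its end carbon, with the tert-butyl group and one hydrogen, and C1 is its central carbon, with the oxygen. Each end carbon is taken up by the central carbon of the other ketene, a pairing that the labels make plain. On the product side stands one molecule, `CC(C)(C)[C@H:2]1[C:9](=O)[C@H:6](C)[C:1]1=O`, and every atom of both ketenes appears in it. Its ring has four carbon atoms. C9 and C1 are the two ketone carbons of that ring, and they share no bond with each other. C6 and C2 lie between them. The drawing gives C6 and C2 as stereocentres, each with a defined configuration, whereas the same carbons in the ketenes are drawn with none. Throughout this class two molecules become one; the level is B3LYP-D3(BJ)/def2-SVP in the gas phase, for geometries and harmonic frequencies too; a reaction energy here is the product side's energy less the reactant side's, taken between the separate, relaxed molecules of the two sides. In electronic energy the reaction energy is -31.5 kcal/mol, with zero-point energy -27.8 kcal/mol: this step's correction comes to +3.7 kcal/mol. Joining two molecules into one turns part of their free motion into vibrations; each vibration holds zero-point energy even at absolute zero, and the product side carries more of that energy. Taking every class together, over 22,029 computed steps in which two molecules become one, none larger than 28 non-hydrogen atoms, around a median of +4.5 kcal/mol, four in five of the corrections lie from +3.4 kcal/mol to +5.6 kcal/mol; without a class to go by, the estimate is the electronic reaction energy plus 4.5 kcal/mol, give or take 1.1 kcal/mol. That margin comes from the classes counted, most of them cycloadditions, and holds less often outside them. Counting this class alone, 52 steps give a median correction of +3.4 kcal/mol, four in five between +3.2 kcal/mol and +3.7 kcal/mol; the step told here stands at the upper end of that range. The finer rule puts the reaction energy with zero-point energy of a further step of the class at its electronic reaction energy plus 3.4 kcal/mol, margin 0.3 kcal/mol, that range's farthest reach from its median; both margins are on the correction between the two kinds of energy, neither on the level's own error. For this step the coarser estimate is -27.0 kcal/mol, the computed value -27.8 kcal/mol: 0.8 kcal/mol away, inside the coarser rule's margin of 1.1 kcal/mol. By the class's median, -31.5 kcal/mol plus 3.4 kcal/mol, the estimate for this step is -28.1 kcal/mol: a gap of 0.3 kcal/mol to the computed -27.8 kcal/mol, inside the class's margin of 0.3 kcal/mol; the nearer estimate is the class's.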